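The reactant `F[C:3]1=[C:2](C2OCCO2)[O:7][C:9](=[O:5])[C:4]1=[O:10]` is built on a five-membered ring of four carbons and one oxygen, with a fluorine and a dioxolane ring as its two substituents. The fluorine stands on C3 and the dioxolane ring on C2. C9 lies between the ring oxygen O7 and C4 and carries the carbonyl oxygen O5, while C4 carries O10 and is bonded to the fluorine-bearing C3. C2, with its dioxolane ring, is bonded to O7.

The step as drawn is `F[C:3]1=[C:2](C2OCCO2)[O:7][C:9](=[O:5])[C:4]1=[O:10]>>[O+:5]#[C-:9].F[C:3]([C:2](C1OCCO1)=[O:7])=[C:4]=[O:10]`. The step drawn here, read from left to right, is a loss of carbon monoxide from a furan-2,3-dione to an alpha-oxoketene. Two bonds to C9 break, O7-C9 and C9-C4, and C9 leaves with O5 as `[C-]#[O+]`. In the drawn structure of the alpha-oxoketene `[O:10]=[C:4]=[C:3](F)[C:2](=[O:7])C1OCCO1`, O7-C2 rises to a double bond, C3-C2 drops to a single bond, and C4-C3 rises to a double bond.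

How high is the saddle point between these two ends? And what becomes of that height as one kind of energy replaces another?

The discussion adopts the setting, unless another is named: electronic energy, ωB97M-V/def2-TZVP//B3LYP-D3(BJ)/def2-SVP, the gas phase, with a barrier measured from the reactant at its lowest located minimum. For this saddle point, the calculation finds a barrier that comes to 30.4 kcal/mol in electronic energy above the reactant at its lowest located minimum at ωB97M-V/def2-TZVP//B3LYP-D3(BJ)/def2-SVP in the gas phase.

Zero-point energy is the vibrational energy that a molecule keeps even in its lowest vibrational state. With that term included, the step has a barrier that comes to 27.6 kcal/mol in electronic energy with zero-point energy above the reactant at its lowest located minimum at ωB97M-V/def2-TZVP//B3LYP-D3(BJ)/def2-SVP in the gas phase.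

Enthalpy is the next kind of energy to consider, and here the step shows a barrier that comes to 28.3 kcal/mol in enthalpy above the reactant at its lowest located minimum at ωB97M-V/def2-TZVP//B3LYP-D3(BJ)/def2-SVP in the gas phase. Free energy comes next, and its harmonic treatment brings a barrier that comes to 26.7 kcal/mol in free energy (harmonic, 1 atm) above the reactant at its lowest located minimum at ωB97M-V/def2-TZVP//B3LYP-D3(BJ)/def2-SVP in the gas phase.

What does the treatment of the low modes do to that figure? Handling them after Grimme brings a barrier that comes to 26.9 kcal/mol in free energy (low modes after Grimme, 1 atm) above the reactant at its lowest located minimum at ωB97M-V/def2-TZVP//B3LYP-D3(BJ)/def2-SVP in the gas phase.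

The standard state remains as the last choice on this list. The harmonic treatment at the molar standard state has a barrier that comes to 26.7 kcal/mol in free energy (harmonic, 1 M) above the reactant at its lowest located minimum at ωB97M-V/def2-TZVP//B3LYP-D3(BJ)/def2-SVP in the gas phase. The Grimme treatment at that standard state has a barrier that comes to 26.9 kcal/mol in free energy (low modes after Grimme, 1 M) above the reactant at its lowest located minimum at ωB97M-V/def2-TZVP//B3LYP-D3(BJ)/def2-SVP in the gas phase.

And where does the step lead?

The step has an 18.7 kcal/mol reaction energy in electronic energy between the minima at the two ends of the path at ωB97M-V/def2-TZVP//B3LYP-D3(BJ)/def2-SVP in the gas phase. It also has a 23.9 kcal/mol reaction energy in electronic energy between the minima at the two ends of the path at B3LYP-D3(BJ)/def2-SVP in the gas phase.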